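`Fc1cc(F)cc([CH2:7][OH:4])c1.C[N:1]=[CH2:2]>>Fc1cc(F)cc([CH:7]=[O:4])c1.C[NH:1][CH3:2]` and `C1COC([CH2:7][OH:4])O1.C[N:1]=[CH2:2]>>C1COC([CH:7]=[O:4])O1.C[NH:1][CH3:2]`.

One class holds both reactions shown: taken from left to right as drawn, either one is an uncatalysed transfer of two hydrogens from an alcohol to an imine.

The 3,5-difluorophenyl member and the 1,3-dioxolan-2-yl member have the same imine on the left-hand side, with a methyl group on N1, and the same amine on the right-hand side, where N1 carries two methyl groups, one of them built on C2, and the former H4. The other left-hand molecule in each member is a primary alcohol: C7 bears O4 and H7, and O4 bears H4. The other right-hand molecule is the aldehyde of that alcohol. In both members the H7-C2 and H4-N1 bonds form, and the H7-C7 and O4-H4 bonds break. C7-O4 rises to a double bond, and C2-N1 drops to a single bond. The one group that is changed stands on C7, an atom whose bonds change, on both sides of each reaction. In the 3,5-difluorophenyl member it is a benzene ring joined to C7 through one ring carbon, with its two fluorines further off, each on a ring carbon meta to that junction. In the 1,3-dioxolan-2-yl member it is a five-membered ring joined to C7 through the ring carbon between the two ring oxygens, which stand two bonds from C7.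

The level B3LYP-D3(BJ)/def2-SVP and the gas phase are common to the four reaction energies; a reaction energy is, for both members, the difference between the separate, relaxed molecules of the two sides, left-hand side subtracted from right-hand side; two reaction energies within 1.0 kcal/mol of each other are too close to call; otherwise the more negative one is named as the lower; reactants and products keep the structures optimised at B3LYP-D3(BJ)/def2-SVP, where their harmonic frequencies are computed as well; the conditions behind a free energy are an ideal gas at 1 atm for each molecule, and 298.15 K.

For the reaction energy in electronic energy the calculation returns -11.6 kcal/mol for the 3,5-difluorophenyl member and -2.0 kcal/mol for the 1,3-dioxolan-2-yl member; the 3,5-difluorophenyl member's reaction energy is the lower of the two, by 9.6 kcal/mol.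

The 3,5-difluorophenyl member has a reaction energy of -11.2 kcal/mol in free energy, the 1,3-dioxolan-2-yl member one of -2.3 kcal/mol: a difference of 8.9 kcal/mol, and the 3,5-difluorophenyl member lies lower.

Run the 1,3-dioxolan-2-yl member's reaction forwards and the 3,5-difluorophenyl member's backwards, on paper: the energy of that exchange is the 1,3-dioxolan-2-yl member's reaction energy less the 3,5-difluorophenyl member's.

The step from electronic energy to free energy changes the reaction energy of the 3,5-difluorophenyl member by +0.4 kcal/mol and that of the 1,3-dioxolan-2-yl member by -0.3 kcal/mol; the difference was +9.6 kcal/mol and becomes +8.9 kcal/mol: a change of 0.7 kcal/mol.

Within the class (133 counted pairs from 123 reactions), a reaction energy shifts by 0.5 kcal/mol in the median, a difference by 0.3 kcal/mol (sizes only); eight in ten differences change by 0.8 kcal/mol at most; 91 pairs can be ranked in electronic energy, and in free energy the ranking is unchanged in 87, reversed in none and lost, as too close, in 4; that count includes this pair.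

In the case of one more pair from this class, the difference in free energy can be put equal to the one in electronic energy, a rule that is off by 0.8 kcal/mol or less eight times out of ten; of the 91 ranked pairs the ranking survives in 87; the 0.3 kcal/mol of a difference compares with 0.5 kcal/mol for a reaction energy on its own: larger, though not double; what is measured is the change of the kind of energy, not the error of the harmonic treatment.

Held against that rule, this pair's difference changes by 0.7 kcal/mol, within the rule's 0.8 kcal/mol; in electronic energy as in free energy, the lower reaction energy belongs to the 3,5-difluorophenyl member.

How often such an estimate holds was counted on some computed cases of the class; for further cases it may hold less often.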